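On seeing `N[C:1]12C[CH:2]([CH:9]=[N:7]1)[CH2:5][CH2:3]2`, the forecaster thought of a cycloaddition run backwards. We draw the bicycle on the board and follow that thought. The two-carbon bridge, C3 and C5, hangs on the bridgeheads C1 and C2. The other bridges are a lone methylene group and the imine unit made of C9 and N7. C1 carries the amino group and is bonded to N7; C2 bears a hydrogen and is bonded to C9. To reach `N[C:1]1=[N:7][CH:9]=[CH:2]C1` and `[CH2:5]=[CH2:3]`, C2-C5 breaks and C1-C3 breaks. In the drawn structures C3-C5 rises to a double bond, C1-N7 rises to a double bond, C9-N7 drops to a single bond, and C2-C9 rises to a double bond.

The forecaster reasoned that the amino lone pair and the neighbouring ring nitrogen would support C1 as its bond to the leaving bridge stretches. To the forecaster, C2 had no such help. It therefore expected the stretch at C1 to be the greater of the two at the saddle point. The forecaster reasoned that the same donor group should make the cleavage cheaper than in the parent hydrocarbon case, and it expected the barrier to sit below that reference. The forecaster thought that a fragmentation costing energy should push the saddle point toward the products, yet it judged that only partly broken bonds would make the transition state central.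

Now we let the calculation speak, geometry before energy. In the starting minimum it gives a C2-C5 distance of 1.57 Å at the reactant end of the path and a C1-C3 distance of 1.56 Å. At the saddle point we find C2-C5 at 2.13 Å and C1-C3 at 2.21 Å at the transition state, with a single imaginary frequency of 527i cm-1. On the course of the fragmentation, the path runs in one stage.

Before we look inside the bonds we fix our terms: by bond order is meant the Wiberg bond order in the IAO basis, by charge the IAO charge. For the two bonds to the bridge, the bond order of C1-C3 at the transition state, 0.35, is smaller than that of C2-C5, 0.43. In the departing fragment the calculation gives a bond order of 1.49 for C3-C5 at the transition state. Around the ring that stays we read a bond order of 1.33 for C1-N7, a bond order of 1.45 for C9-N7 and a bond order of 1.39 for C2-C9. As a measure of where the saddle point sits, on average the two breaking bonds stand at 60% of their change in bond order. The calculation also gives a synchronicity of 0.93 at the transition state.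

How high is the climb? Our convention for energies: the level is B3LYP-D3(BJ)/def2-SVP in the gas phase and the energies are given in electronic energy, unless something else is named; a barrier is counted from the minimum at the reactant end of the path. The calculation gives a barrier of 40.6 kcal/mol in electronic energy above the minimum at the reactant end of the path at B3LYP-D3(BJ)/def2-SVP in the gas phase. For the fragmentation as a whole it gives a reaction energy of 18.7 kcal/mol in electronic energy between the minima at the two ends of the path at B3LYP-D3(BJ)/def2-SVP in the gas phase.

Now we go down the board item by item. On the bond at C2: the blind forecast of 2.15 Å for C2-C5 at the transition state came out 0.02 Å too long, which counts as a hit. On the bond at C1: the forecast of 2.35 Å for C1-C3 came out 0.14 Å too long, which counts as a hit. On the place of the saddle point: the blind forecast that the transition state would be central holds: this is a central transition state. On the height of the climb: the blind forecast of 38.0 kcal/mol for the barrier in electronic energy above the minimum at the reactant end of the path at B3LYP-D3(BJ)/def2-SVP in the gas phase came out 2.6 kcal/mol too low.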